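`[NH2:5][CH2:2][CH2:3][CH:9]=[CH2:6]`

Six atoms make up the ring in which everything happens here: H5, N5, C2, C3, C9 and C6. Whether that ring tells us anything about timing is a matter to be checked, and taken on trust it tells us nothing. The starting molecule is `[NH2:5][CH2:2][CH2:3][CH:9]=[CH2:6]`, an amine at one end of a four-carbon chain and a terminal double bond at the other. The products are `[NH:5]=[CH2:2]` and `[CH3:6][CH:9]=[CH2:3]`.

What can be read from the drawings alone? The hydrogen H5 sits on N5 in the reactant and on C6 in the product, so N5-H5 breaks and C6-H5 forms. In the middle of the chain, C2-C3 breaks. Around the ring the remaining links are redrawn. C2-N5 rises to a double bond. C9-C3 rises to a double bond. C6-C9 drops to a single bond. That is the bookkeeping, and it is silent on three things. Where along the path does the transition state lie? How far has each of the three made or broken bonds come when the molecule gets there? How high is the climb?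

Two conventions have to be fixed, or the numbers mean nothing. On the first, charges are IAO charges and bond orders are Wiberg bond orders in the IAO basis. On the second, energies are given in electronic energy at B3LYP-D3(BJ)/def2-SVP in the gas phase, unless something else is named, and a barrier is counted from the minimum at the reactant end of the path.

Now to the path itself. The thing to inspect at a point on the way up is where H5 stands between N5 and C6, and how long the carbon-carbon link in the middle of the chain has become. In the calculation, 26% into the stretch of the path in which the bonds change, the electronic energy at B3LYP-D3(BJ)/def2-SVP in the gas phase stands at 30.1 kcal/mol above the minimum at the reactant end of the path; C6-H5 is 1.93 Å long (bond order 0.06), N5-H5 is 1.03 Å long (0.85), C2-C3 is 2.02 Å long (0.73).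

Next, the sceptic wants the top of the path, and wants to know where it is. By the computed path, the transition state lies at 57% of the stretch of the path in which the bonds change. The same three distances and bond orders are what to look at there: 57% into the stretch of the path in which the bonds change, the electronic energy at B3LYP-D3(BJ)/def2-SVP in the gas phase stands at 46.3 kcal/mol above the minimum at the reactant end of the path; C6-H5 is 1.41 Å long (bond order 0.41), N5-H5 is 1.28 Å long (0.48), C2-C3 is 2.29 Å long (0.35).

Is that a saddle point that leans to one side? Judged by how far the bond changes have come, the transition state is central. Is there any pause on the way? The path has a single stage.

Then the question of the bonds against one another, pair by pair. For the two bonds that hold H5, at the transition state, N5-H5 and C6-H5 are about equally far along. How does the carbon-carbon bond of the chain stand against the new bond to hydrogen? C2-C3 is further along than C6-H5 at the transition state. And against the old bond to hydrogen? At the transition state, N5-H5 is less advanced than C2-C3.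

What remains is the height. The path itself shows a barrier of 46.3 kcal/mol in electronic energy above the minimum at the reactant end of the path at B3LYP-D3(BJ)/def2-SVP in the gas phase. A second treatment of the energy on the same geometries yields a barrier of 53.9 kcal/mol in electronic energy above the minimum at the reactant end of the path at ωB97M-V/def2-TZVP//B3LYP-D3(BJ)/def2-SVP in the gas phase.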